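In this case the structures already say much. In the ring of `O=[S:7]1(=O)[CH2:2][CH:6]=[CH:9][CH:8]=[C:4](Cl)[CH2:3]1`, the sulfur S7 carries two oxygens and sits between the methylene carbons C2 and C3. C3 is bonded to C4, which bears the chlorine. C2 is bonded to C6, which bears a hydrogen. The chlorine is therefore the one group that tells the two methylene ends apart. The reaction as drawn is `O=[S:7]1(=O)[CH2:2][CH:6]=[CH:9][CH:8]=[C:4](Cl)[CH2:3]1>>O=[S:7]=O.Cl[C:4](/[CH:8]=[CH:9]\[CH:6]=[CH2:2])=[CH2:3]`. As drawn, from left to right, this step is a cheletropic loss of sulfur dioxide from a 2,7-dihydrothiepine 1,1-dioxide to a hexa-1,3,5-triene whose middle double bond is cis along the chain. In the drawing, C2-S7 and C3-S7 break and sulfur dioxide leaves. C2-C6, C9-C8 and C4-C3 each rise to a double bond, and C6-C9 and C8-C4 each drop to a single bond.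

The forecaster reasoned that two strong carbon-sulfur bonds had to stretch while the ring ends rotated into conjugation, and it judged that cost to set the height of the barrier. The forecaster expected the chlorine on C4 to stabilize by induction the negative character developing at C3. C3-S7 should then lengthen ahead of C2-S7, on a path with a single stage and no intermediate. The forecaster pictured a central transition state with both carbon-sulfur bonds stretched and the conjugation only partly developed.

For what comes next, by bond order is meant the Wiberg bond order in the IAO basis, by charge the IAO charge. Energies are stated on one convention: barriers are counted from the minimum at the reactant end of the path; unless something else is named they are given in electronic energy, in the gas phase, at B3LYP-D3(BJ)/def2-SVP. Along the path, the bonds to watch are C2-S7 and C3-S7. 26% into the stretch of the path in which the bonds change, the electronic energy at B3LYP-D3(BJ)/def2-SVP in the gas phase stands at 13.7 kcal/mol above the minimum at the reactant end of the path; C2-S7 is 2.23 Å long (bond order 0.46), C3-S7 is 1.95 Å long (0.62).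

Where does the transition state lie? The transition state lies at 52% of the stretch of the path in which the bonds change. The blind forecast that the transition state would be central does not hold: the two breaking bonds have made 63% of their change in bond order at the transition state, on average: by that measure (under 40% early, over 60% late) it is late; where it lies on the way, in per cent of the stretch, is another measure.

How high is the barrier? The calculation gives a barrier in electronic energy above the minimum at the reactant end of the path at ωB97M-V/def2-TZVP//B3LYP-D3(BJ)/def2-SVP in the gas phase that comes to 36.2 kcal/mol. The path's own profile has a barrier in electronic energy above the minimum at the reactant end of the path at B3LYP-D3(BJ)/def2-SVP in the gas phase that comes to 19.6 kcal/mol. The blind forecast of 31.0 kcal/mol for the barrier in electronic energy above the minimum at the reactant end of the path at B3LYP-D3(BJ)/def2-SVP in the gas phase was 11.4 kcal/mol too high.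

Past the saddle point, the two bonds to read again are C2-S7 and C3-S7. 74% into the stretch of the path in which the bonds change, the electronic energy at B3LYP-D3(BJ)/def2-SVP in the gas phase stands at 16.9 kcal/mol above the minimum at the reactant end of the path; C2-S7 is 2.71 Å long (bond order 0.08), C3-S7 is 2.47 Å long (0.17). The point at 74% of that stretch is not the path's end: its energy stands 5.9 kcal/mol above the minimum at the product end of the path. The step as a whole has a reaction energy of 11.0 kcal/mol in electronic energy between the minima at the two ends of the path at B3LYP-D3(BJ)/def2-SVP in the gas phase.

Do C2-S7 and C3-S7 change one after the other? C2-S7 is half changed at 36% of the stretch of the path in which the bonds change, and C3-S7 is half changed at 50% of that stretch. The blind forecast that C3-S7 would change before C2-S7 along the path has the numbers leaning against it: they put C2-S7 ahead, though not by enough on every measure for a firm call. On the form of the path, the forecast that the path would run in one stage holds: along the path the bonds change in one stage. This step's reaction energy is better taken from ωB97M-V/def2-TZVP, which on the same geometries gives +21.3 kcal/mol.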